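Here is the reaction as drawn: `FC(F)(F)[C:7]#[N+:6][S-:9].CC[C:8]#[C:4]C(=O)OC>>CC[c:8]1[c:7](C(F)(F)F)[n:6][s:9][c:4]1C(=O)OC`. Start with what sits on the atoms that react. In the left-hand molecule, `FC(F)(F)[C:7]#[N+:6][S-:9]`, C7 carries a trifluoromethyl group, its one substituent. What about N6 and S9? They carry no substituent at all: the chain runs from C7 through N6 to S9, with a formal positive charge on N6 and a formal negative charge on S9. Now turn to the partner, `CC[C:8]#[C:4]C(=O)OC`. C8 carries an ethyl group, whose methylene carbon stands right next to it. C4 carries the ester group, a methyl ester, whose carbonyl carbon stands right next to C4. So each end of the carbon-carbon triple bond has its own substituent, and you can tell the two ends apart at a glance.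

The step drawn here, read from left to right, is a 1,3-dipolar cycloaddition of a nitrile sulfide to an alkyne.

What has to happen between these two molecules? Two bonds form, and you can read both off the labels. C7-C8 forms between the carbon bearing the trifluoromethyl group and the carbon bearing the ethyl group. S9-C4 forms between the sulfur and the carbon bearing the ester group. And which bonds break? None outright: every pair of atoms bonded on the left stays bonded on the right, and N6 stays attached to S9. C7-N6 is drawn as a triple bond in the one reactant, and C8-C4 is drawn as a triple bond in the other. In the product both stand as bonds of the ring.

What does that product look like? The molecule `CC[c:8]1[c:7](C(F)(F)F)[n:6][s:9][c:4]1C(=O)OC` is a five-membered ring. Walk round it and you pass C4, S9, N6, C7, C8, and then you are back at C4. Nothing has left: every atom of both reactants is still there, and the formal charges on N6 and S9 are gone as drawn. Where have the groups ended up? Three neighbouring ring carbons hold them all, the trifluoromethyl group on C7, the ethyl group on C8 and the ester group on C4, and C4 is the ring neighbour of S9.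

Counted from the complex of the two partners, the energies are electronic, at B3LYP-D3(BJ)/def2-SVP in the gas phase; how far a bond has come is measured by the share made of its change in Wiberg bond order from end to end of the path. The barrier comes to 7.9 kcal/mol, the reaction energy to -88.1 kcal/mol. The saddle point has C7-C8 at 2.49 Å (bond order 0.16) and S9-C4 at 2.71 Å (bond order 0.18). On the mean the two forming bonds have come 14% of their way at the saddle point; the 205 steps of its class computed alike show a median of 18%, eight of ten between 16% and 20%: this step lies under the lower end of that span. Cut in two at their median reaction energy, -75.4 kcal/mol, these steps part so: the more downhill half has its saddle points at a median of 17%, the other half at 19%: in this class the bonds have come less far at the saddle points of the more downhill steps; this step is of the more downhill half. Three classes computed alike, in the order of their median reaction energies, each with that median and with the median of how far the bonds have come at its saddle points: this step's own class, 205 steps: -75.4 kcal/mol, 18%; 120 steps of the kind a propargyl Claisen-type [3,3]-sigmatropic rearrangement to an allene: -24.9 kcal/mol, 38%; 509 steps of the kind a Cope rearrangement: -2.0 kcal/mol, 49%. With the geometries unchanged, a better level, ωB97M-V/def2-TZVP, gives this step a reaction energy of -98.9 kcal/mol. At ωB97M-V/def2-TZVP the median reaction energy for this step's class would be about -83 kcal/mol in place of -75.4 kcal/mol.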